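Let us start with what the forecaster had in front of it: the structures, the bonds that change, the level of theory, the medium and the question asked. It had no number from the calculation, neither an energy nor a distance.

We write the step on the board: `FC(F)(F)O/[C:5](=[CH:8]\CCC[CH:6]=[CH2:4])[CH:1]=[CH2:7]>>FC(F)(F)O[C:5]1=[CH:1][CH2:7][CH2:4][C@@H:6]2CCC[C@@H:8]21`

The step drawn here, read from left to right, is an intramolecular Diels-Alder reaction.

Let us read the drawing. C1-C7 and C8-C5 are the two double bonds of the diene, joined through C5-C1. The trifluoromethoxy group sits on C5, an internal carbon of that diene. C6-C4 is the terminal alkene, and a three-carbon tether links C6 back to C8. Two bonds form, C8-C6 and C7-C4. C5-C1 rises to a double bond, while C8-C5, C1-C7 and C6-C4 each drop to a single bond. The product as drawn has a five-membered ring fused to a six-membered ring.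

Now the forecaster's reasoning, from those structures alone. The forecaster reasoned that the trifluoromethyl group pulled density off the oxygen, so the group on C5 should be only a weak donor. It reasoned that the dienophile carried no activating group, and it judged the electronic demand to be nearly neutral. The forecaster reasoned that the barrier should resemble that of a plain hydrocarbon system, since neither partner was activated. It thought the cis fusion would add to that barrier through eclipsing in the tether.

Two arguments were expected to point the same way for the forming bonds. The forecaster argued that the short tether should pull C8 and C6 toward each other. It reasoned that what donation the oxygen gave would land on C8. The forecaster concluded that C8-C6 should be the shorter forming bond and that C7-C4 should be the longer. The forecaster pictured a central transition state roughly midway along the path.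

With all of that on the board, we turn to the calculation. The level is ωB97M-V/def2-TZVP//B3LYP-D3(BJ)/def2-SVP in the gas phase, the energies are given in electronic energy and a barrier is counted from the minimum at the reactant end of the path, unless something else is named.

Let us take the energies. The overall balance of the step comes to a -41.6 kcal/mol reaction energy between the minima at the two ends of the path, in electronic energy at ωB97M-V/def2-TZVP//B3LYP-D3(BJ)/def2-SVP in the gas phase. The climb on the way there comes out as a barrier of 25.5 kcal/mol above the minimum at the reactant end of the path, in electronic energy at ωB97M-V/def2-TZVP//B3LYP-D3(BJ)/def2-SVP in the gas phase. The blind forecast of 27.0 kcal/mol for the barrier in electronic energy above the minimum at the reactant end of the path at ωB97M-V/def2-TZVP//B3LYP-D3(BJ)/def2-SVP in the gas phase was 1.5 kcal/mol too high, which counts as a hit.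

Next we go to the geometry of the saddle point, where the ring fusion is cis. The optimised structure has C8-C6 measuring 2.35 Å at the transition state. The forecast of 2.20 Å for C8-C6 was 0.15 Å too short, which counts as a hit. We move across the diene to the other new bond, and here the calculation has C7-C4 measuring 2.17 Å. The forecast of 2.32 Å for C7-C4 was 0.15 Å too long, which counts as a hit. The guess that C8-C6 would be the shorter forming bond, however, does not hold: C7-C4 is the shorter of the two. For scale, we write beside them C8-C6 measuring 1.55 Å at the product end of the path and C7-C4 measuring 1.53 Å.

Distances are one measure, and we want a second one from the electrons. The bond orders are of Wiberg's kind, in the IAO basis and the charges are IAO charges, at B3LYP-D3(BJ)/def2-SVP. For the new bonds we note C8-C6 with a bond order of 0.30 at the transition state and C7-C4 with a bond order of 0.41. On the diene carbons we then write C8-C5 with a bond order of 1.47, C5-C1 with a bond order of 1.35 and C1-C7 with a bond order of 1.48. The alkene has C6-C4 with a bond order of 1.53.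

How far along the path does that place the saddle point? C8-C6 stands at 31% of its change in bond order, and C7-C4 stands at 40% of its change in bond order. The two forming bonds have made 36% of their change in bond order on average. Along the path the bonds change in one stage. The blind forecast that the transition state would be central does not hold: this is an early transition state.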